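`N#C[C:6]1(C#N)[CH2:3][N:2]1c1ccccc1Cl>>N#C[C-:6](C#N)[N+:2](c1ccccc1Cl)=[CH2:3]`

`N#C[C:6]1(C#N)[CH2:3][N:2]1c1ccc(C(F)(F)F)cc1>>N#C[C-:6](C#N)[N+:2](c1ccc(C(F)(F)F)cc1)=[CH2:3]`

As drawn, from left to right, either reaction is a ring opening of an aziridine to an azomethine ylide.

What stays the same in both: the core. Each reactant is a three-membered ring of N2, C3 and C6, with no formal charges. C3 is a methylene carbon with two hydrogens, and C6 carries two cyano groups and no hydrogen. C6-C3, the ring bond between the two carbons, breaks, and no new bond forms. N2-C3 rises to a double bond. The remaining ring bond is single on both sides as drawn, and the cyano groups stay on C6.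

The one change is the group on N2, a substituted phenyl ring bonded directly to that nitrogen through one of its ring carbons. It therefore sits on a reacting atom, the one that gains double-bond character to C3. In the 2-chlorophenyl member, a chlorine stands on the phenyl carbon next to the one bonded to N2. In the 4-(trifluoromethyl)phenyl member, a trifluoromethyl group stands on the phenyl carbon opposite the one bonded to N2.

Each product is an open chain of C3, N2 and C6. C3 is now a terminal methylene end, double-bonded to N2. N2 keeps its phenyl ring and bears a formal positive charge. C6 keeps both cyano groups and bears a formal negative charge.

No structure is optimised anew for the other kind of energy: geometries and harmonic frequencies are those of B3LYP-D3(BJ)/def2-SVP; a barrier means, for both members, the height above the reactant at its lowest located minimum; the barriers are given at B3LYP-D3(BJ)/def2-SVP, in the gas phase, all of them; at 1.0 kcal/mol or less a gap counts as too close to call; 298.15 K and 1 atm, ideal gas, are the conditions of the free energies. In electronic energy the calculation gives 26.4 kcal/mol for the 2-chlorophenyl member and 25.0 kcal/mol for the 4-(trifluoromethyl)phenyl member; between the two lies a gap of 1.4 kcal/mol, the 4-(trifluoromethyl)phenyl member being the lower. In free energy the barrier is 24.5 kcal/mol for the 2-chlorophenyl member and 23.3 kcal/mol for the 4-(trifluoromethyl)phenyl member; between the two lies a gap of 1.2 kcal/mol, the 4-(trifluoromethyl)phenyl member being the lower. From electronic energy to free energy the 2-chlorophenyl member's barrier moves by -1.9 kcal/mol and the 4-(trifluoromethyl)phenyl member's by -1.7 kcal/mol; the gap, the 4-(trifluoromethyl)phenyl member's barrier less the 2-chlorophenyl member's, goes from -1.4 kcal/mol to -1.2 kcal/mol: a move of 0.2 kcal/mol. With 90 pairs of 50 reactions of this class counted, the median size of a barrier's move is 1.6 kcal/mol, that of a gap's move 0.1 kcal/mol; 0.2 kcal/mol or less is the move of eight gaps in ten; where the gap is called in electronic energy, in 16 pairs, the order holds in free energy in 14, turns in none and is too close to call in 2; this pair is among those counted. When a further pair of the class is taken up, carry the gap over from electronic energy to free energy unchanged and allow 0.2 kcal/mol, which covers eight cases of ten; the barriers themselves move at least twice as far: 1.6 kcal/mol in the median against 0.1 kcal/mol; these numbers are on the change of the kind of energy alone, not on how true the harmonic treatment is. Here the gap moves by 0.2 kcal/mol, which is within the allowance of 0.2 kcal/mol; the order of the two holds, with the 4-(trifluoromethyl)phenyl member the lower in electronic energy as in free energy.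

How often such an estimate holds was counted on some computed cases of the class; for further cases it may hold less often.

With the geometries unchanged, a better level, ωB97M-V/def2-TZVP, gives electronic barriers of 34.7 kcal/mol for the 2-chlorophenyl member and 33.2 kcal/mol for the 4-(trifluoromethyl)phenyl member.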